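Let us begin with what the forecaster has in front of it: the structures, the bonds that change, the level and the medium. It has no number from the calculation, neither a length nor an energy nor a charge. We put the reaction on the board as drawn: `[H]/N=C(/C/[C:9](=N/[H])[CH2:1]C)[CH:2]=O>>[H]/N=C(/C/[CH:9]=N/[H])[C:2](=O)[CH2:1]C`.

We read the left side together. C9 is an imine carbon and carries the ethyl group through its methylene carbon C1. C2 is an aldehyde carbon and carries H2. These two carbons are joined through a methylene carbon and a second imine carbon, and that stretch of chain stays untouched. On the right side the two groups have swapped places: C9 carries the former H2 and C2 carries the ethyl group. So C1-C9 breaks and C2-H2 breaks, while C1-C2 forms and C9-H2 forms. The reacting atoms C1, C2, H2 and C9 form a ring of four atoms at the transition state.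

What can one reason from that alone? The forecaster pictured an exchange of an alkyl group and a hydrogen across that ring. It reasoned that both groups would need to bond to both end carbons at once. The forecaster thought the bridging carbon C1 would find little orbital overlap to lean on. It argued that the imine and carbonyl groups would help only weakly. The forecaster assumed that ethyl was a poor migrating group compared with hydrogen. It concluded that the alkyl part of the exchange would carry the cost, and it inferred a figure for the barrier from that.

And where on the path should the saddle point lie? The forecaster judged that the gain on the carbonyl side would roughly offset the loss on the imine side. It concluded that the transition state would be central. Both bonds to C1 were expected to be strongly stretched and of similar length. The forecaster reasoned that a carbon bridging two carbons would need long partial bonds.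

Now we turn to the calculation and fix our terms. What follows is electronic energy at ωB97M-V/def2-TZVP on geometries from B3LYP-D3(BJ)/def2-SVP in the gas phase wherever nothing else is named, with each barrier counted from the minimum at the reactant end of the path.

How high is the exchange? The calculation finds a 97.6 kcal/mol barrier in electronic energy above the minimum at the reactant end of the path at ωB97M-V/def2-TZVP//B3LYP-D3(BJ)/def2-SVP in the gas phase. The blind forecast of 65.0 kcal/mol for the barrier in electronic energy above the minimum at the reactant end of the path at ωB97M-V/def2-TZVP//B3LYP-D3(BJ)/def2-SVP in the gas phase lies 32.6 kcal/mol under the calculated value.

Next comes the geometry of the saddle point, starting from the bond that the ethyl group is heading for. That bond ends as C1-C2 measuring 1.51 Å at the product end of the path, and the optimised structure has C1-C2 measuring 2.12 Å at the transition state. The forecast of 2.15 Å for C1-C2 is 0.03 Å longer than the calculated value and counts as a hit.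

The bond that the ethyl group is leaving comes next. It starts as C1-C9 measuring 1.52 Å at the reactant end of the path, and the saddle point has C1-C9 measuring 2.37 Å at the transition state. The forecast of 2.10 Å for C1-C9 is 0.27 Å shorter than the calculated value.

What of the hydrogen? The bond it leaves starts as C2-H2 measuring 1.12 Å at the reactant end of the path, and at the saddle point we have C2-H2 measuring 1.23 Å at the transition state. The bond it is heading for stands as C9-H2 measuring 1.54 Å and ends as C9-H2 measuring 1.11 Å at the product end of the path.

We ask now how far each bond has come. By bond order is meant the Wiberg bond order in the IAO basis, by charge the IAO charge, at B3LYP-D3(BJ)/def2-SVP. Take the two changing bonds at C1, where the saddle point has C1-C9 with a bond order of 0.22 at the transition state and C1-C2 with a bond order of 0.40. The two changing bonds at H2 show C2-H2 with a bond order of 0.60 and C9-H2 with a bond order of 0.26.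

Charges give us one more view of the ring. The ethyl carbon starts with a charge of -0.26 e on C1 at the reactant end of the path and arrives at a charge of -0.36 e on C1 at the transition state. The aldehyde carbon starts with a charge of 0.22 e on C2 at the reactant end of the path and keeps a charge of 0.22 e on C2 at the transition state.

Now the progress of each bond. C1-C9 stands at 78% of its change in bond order, and C1-C2 stands at 40% of its change in bond order. C2-H2 stands at 33% of its change in bond order, and C9-H2 stands at 28% of its change in bond order. On average the four forming and breaking bonds stand at 45% of their change in bond order. The four bonds as a set come to a synchronicity of 0.75 at the transition state.

In the sequence of events, along the path C1-C9 changes before C9-H2, and along the path C2-H2 lags behind C1-C9. The path runs in one stage. The blind forecast that the transition state would be central holds: the transition state is central.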